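Which bonds have to be made and broken in `N=[C:3]=[CH2:2].C/N=[CH:1]\[CH3:5]>>[H]/N=[CH:3]\[CH3:2].CN=[C:1]=[CH2:5]`? C2-H5 and C3-H1 form, while C5-H5 and C1-H1 break. Two hydrogens leave one molecule for the other in the same step: H1 passes from C1 to C3, and H5 passes from C5 to C2.

By its class are meant the steps of two public data sets, computed anew, that share its pattern of bonds formed, broken and changed in order between the same elements.

What are the two molecules? `[CH2:2]=[C:3]=N` is a ketenimine, a chain of three heavy atoms joined by two double bonds. Its methylene end is C2, with two hydrogens. C3 is the central carbon, bonded to C2 and to the nitrogen, and it carries no hydrogen. The nitrogen bears one hydrogen. `[CH3:5]/[CH:1]=N\C` is an imine. C1 is the imine carbon, double-bonded to the nitrogen, and it bears H1. C5 is the methyl carbon on C1, and H5 is one of its three hydrogens. The nitrogen of this imine bears a methyl group.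

What becomes of the carbon skeletons? C5-C1 rises to a double bond, and C2-C3 drops to a single bond. Each nitrogen keeps its substituent, the hydrogen in one molecule and the methyl group in the other. The new carbon-hydrogen bonds make `[H]/N=[CH:3]\[CH3:2]` an imine with C2 as its methyl carbon. The new double bond makes `[CH2:5]=[C:1]=NC` a ketenimine with C5 as its methylene end and C1 as its central carbon.

What shape do the reacting atoms take at the saddle point? They form a ring of six atoms: C1, C5, H5, C2, C3 and H1.

Both barriers are electronic energies in the gas phase, counted from the separated molecules, on geometries from B3LYP-D3(BJ)/def2-SVP. Between B3LYP/def2-SVP and B3LYP-D3(BJ)/def2-SVP this step's barrier moves by -3.9 kcal/mol: from 61.6 kcal/mol to 57.7 kcal/mol. Among the 71 steps of its class computed alike the median move is -5.7 kcal/mol; between -6.9 kcal/mol and -4.7 kcal/mol lie eight of ten: this step lies over the upper end of that span. The barrier at B3LYP/def2-SVP with the class's median added came within 1.2 kcal/mol of the barrier at B3LYP-D3(BJ)/def2-SVP in eight of ten or more of these steps: allow for as much on a next step of the class. For this step the sum is 55.9 kcal/mol and the barrier at B3LYP-D3(BJ)/def2-SVP 57.7 kcal/mol: 1.8 kcal/mol apart, outside the allowance; without the median added the miss is 3.9 kcal/mol; this step is itself among the 71 steps counted.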